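`CO[C:8]1=[C:3](c2ccccn2)[C@H:1]2CC[C@@H:5]1[C:6]2=[O:9]`

The carbonyl carbon C6, double-bonded to O9, bridges C1 and C5. Next to C1 stands C3, which bears the pyridyl group. Next to C5 stands C8, which bears the methoxy group, and a double bond joins C3 and C8. A chain of two methylene groups links C1 and C5 on the other side.

The step as drawn is `CO[C:8]1=[C:3](c2ccccn2)[C@H:1]2CC[C@@H:5]1[C:6]2=[O:9]>>CO[C:8]1=[CH:5]CC[CH:1]=[C:3]1c1ccccn1.[C-:6]#[O+:9]`. As drawn, from left to right, this step is a cheletropic loss of carbon monoxide from a cyclic ketone to a diene. C1-C6 and C5-C6 break, C1-C3 and C8-C5 each rise to a double bond, C3-C8 drops to a single bond, C6-O9 rises to a triple bond, and C6 leaves with O9 as carbon monoxide.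

From these structures the forecaster reasoned that a conjugated diene and free carbon monoxide would make the step strongly exothermic. A step of that kind should have an early transition state and a low barrier. The two breaking bonds should go through one transition state in a single stage. The forecaster argued that stretching C5-C6 would open an allyl array ending at the pyridyl-bearing C3, and that stretching C1-C6 would open one ending at C8 with the methoxy group alone to help. C5-C6 should therefore lengthen ahead of C1-C6.

Energies are given in electronic energy at B3LYP-D3(BJ)/def2-SVP in the gas phase, unless something else is named, and a barrier is counted from the minimum at the reactant end of the path. Bond orders are Wiberg bond orders in the IAO basis.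

How many stages does the path have? The blind forecast that the path would run in one stage holds: the path has a single stage.

The atoms to watch are C6 and its neighbours C1 and C5: 24% into the stretch of the path in which the bonds change, the electronic energy at B3LYP-D3(BJ)/def2-SVP in the gas phase stands at 23.3 kcal/mol above the minimum at the reactant end of the path; C1-C6 is 1.56 Å long (bond order 0.90), C5-C6 is 2.01 Å long (0.60).

Where does the transition state lie? The transition state comes at 56% of the stretch of the path in which the bonds change. The blind forecast that the transition state would be early does not hold: judged by how far the bond changes have come at the transition state, 59% on average (under 40% early, over 60% late), the transition state is central; the per cent of the stretch says where it lies on the way, which is another measure.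

How high does that saddle point stand? The calculation gives a 39.5 kcal/mol barrier in electronic energy above the minimum at the reactant end of the path at ωB97M-V/def2-TZVP//B3LYP-D3(BJ)/def2-SVP in the gas phase. The path itself carries a 36.1 kcal/mol barrier in electronic energy above the minimum at the reactant end of the path at B3LYP-D3(BJ)/def2-SVP in the gas phase. The blind forecast of 17.0 kcal/mol for the barrier in electronic energy above the minimum at the reactant end of the path at B3LYP-D3(BJ)/def2-SVP in the gas phase came out 19.1 kcal/mol too low.

Do the two bonds to C6 change together or one after the other? The blind forecast that C5-C6 would change before C1-C6 along the path holds: along the path C1-C6 lags behind C5-C6. C5-C6 is half changed at 38% of the stretch of the path in which the bonds change, and C1-C6 is half changed at 58% of that stretch.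

C6 is the atom to look at again: 76% into the stretch of the path in which the bonds change, the electronic energy at B3LYP-D3(BJ)/def2-SVP in the gas phase stands at 29.9 kcal/mol above the minimum at the reactant end of the path; C1-C6 is 2.22 Å long (bond order 0.20), C5-C6 is 2.55 Å long (0.11). At 76% of that stretch the path is not yet at its end: the energy there lies 19.7 kcal/mol above the minimum at the product end of the path. For the whole path the calculation finds a reaction energy in electronic energy between the minima at the two ends of the path at B3LYP-D3(BJ)/def2-SVP in the gas phase that comes to 10.2 kcal/mol. The blind forecast that the step would be strongly exothermic does not hold at this level: between those minima the step is uphill.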